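Question: what does the step `C[c:10]1[n:3][cH:4][cH:5][n:7][n:6]1.O=C[CH:2]=[CH2:1]>>C[C@:10]12[N:3]=[CH:4][C@H:5]([N:7]=[N:6]1)[C@@H:2](C=O)[CH2:1]2` do to its bonds, and how high is its barrier?

On the six-membered ring of `C[c:10]1[n:3][cH:4][cH:5][n:7][n:6]1` a methyl group sits on C10, which stands between N3 and N6, and a hydrogen sits on C5, which stands between C4 and N7. Going round the ring, N3 and C4 link C10 to C5 on one side, and N6 and N7 link them on the other. In `[CH2:1]=[CH:2]C=O` the aldehyde group sits on C2, while C1 is a methylene end. Two bonds form, C10-C1 and C5-C2, so C10 and C5 are the ring atoms that take up the two alkene carbons. N6-N7 rises to a double bond, N3-C4 rises to a double bond, and C1-C2 drops to a single bond.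

The step drawn here, read from left to right, is a Diels-Alder reaction of an azine with an alkene.

The forecaster reasoned that three ring nitrogens and an aldehyde left both partners electron-poor. It concluded that they were a mismatched pair and that this would push the barrier up. It judged C10 to be the most electron-deficient carbon of the ring. It judged C1 to be the end of the alkene with the larger orbital coefficient. From the structures one would then expect C10-C1 to change before C5-C2. The transition state should be central. The path should run in a single stage with no intermediate.

Now to the calculation. For all that comes, the level is B3LYP-D3(BJ)/def2-SVP in the gas phase and the energies are given in electronic energy, unless something else is named; a barrier is counted from the complex of the two partners. Alongside that, by bond order is meant the Wiberg bond order in the IAO basis, by charge the IAO charge.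

The distances to read on the climb are C10-C1 and C5-C2. In the calculation, at 23% of the stretch of the path in which the bonds change the electronic energy at B3LYP-D3(BJ)/def2-SVP in the gas phase is 14.5 kcal/mol above the complex of the two partners, with C10-C1 at 2.37 Å (bond order 0.13), C5-C2 at 2.45 Å (0.10).

Where does the transition state lie? The transition state lies at 54% of the stretch of the path in which the bonds change. The blind forecast that the transition state would be central holds: the two forming bonds have made 44% of their change in bond order at the transition state, on average: by that measure (under 40% early, over 60% late) it is central; where it lies on the way, in per cent of the stretch, is another measure.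

As to the sequence, the blind forecast that C10-C1 would change before C5-C2 along the path stays open: the calculation does not settle it. The forecast that the path would run in one stage holds: the path has a single stage.

How high is the transition state? The calculation arrives at a barrier of 23.8 kcal/mol in electronic energy above the complex of the two partners at ωB97M-V/def2-TZVP//B3LYP-D3(BJ)/def2-SVP in the gas phase. For the path itself the climb comes out as a barrier of 22.4 kcal/mol in electronic energy above the complex of the two partners at B3LYP-D3(BJ)/def2-SVP in the gas phase. The blind forecast of 27.0 kcal/mol for the barrier in electronic energy above the complex of the two partners at B3LYP-D3(BJ)/def2-SVP in the gas phase lies 4.6 kcal/mol over the calculated value.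

The bonds to read beyond the transition state are again C10-C1 and C5-C2. There, at 99% of the stretch of the path in which the bonds change the electronic energy at B3LYP-D3(BJ)/def2-SVP in the gas phase is 0.9 kcal/mol below the complex of the two partners, with C10-C1 at 1.62 Å (bond order 0.90), C5-C2 at 1.70 Å (0.85). At 99% of that stretch the path is not yet at its end: the energy there lies 3.6 kcal/mol above the minimum at the product end of the path. The calculation gives a -4.5 kcal/mol reaction energy in electronic energy between the minima at the two ends of the path at B3LYP-D3(BJ)/def2-SVP in the gas phase. For steps of this kind the more reliable ωB97M-V/def2-TZVP puts the reaction energy about 6 kcal/mol lower than B3LYP-D3(BJ)/def2-SVP does, which would make it about -10 kcal/mol for this step.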